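`C[C@@H:8]1[N:4]=[N:3][CH2:5][CH:1]=[C:7]1Cl`

Methyl on C8, chlorine on its ring neighbour C7, two hydrogens on C5, one hydrogen on C1: that is what the drawing `C[C@@H:8]1[N:4]=[N:3][CH2:5][CH:1]=[C:7]1Cl>>C/[CH:8]=[C:7](\Cl)[CH:1]=[CH2:5].[N:4]#[N:3]` puts around the reacting atoms. The reactant is a six-membered ring of four carbons and two nitrogens. C8 and C5 each hang on one end of the N3-N4 double bond, C7-C1 is the ring's carbon-carbon double bond, and C8 is a stereocentre, carrying its methyl and one hydrogen. Two bonds break, C8-N4 and C5-N3: the ring opens, and the two nitrogens leave as dinitrogen, with N3-N4 rising to a triple bond. What stays behind is an open-chain diene. C8-C7 rises to a double bond, C1-C5 rises to a double bond, and C7-C1 drops to a single bond. C5 ends as a terminal methylene.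

We have computed 48 reactions of this reaction's class ourselves and counted them into a card (a summary in numbers, counted over reactions of one class); as drawn, each of them is a retro-Diels-Alder loss of dinitrogen from a 3,6-dihydropyridazine to a diene; they all start from a 3,6-dihydropyridazine with groups beside nitrogen and on the double bond; where a reaction has more than one path, the card counts the one that forms the new stereogenic double bond in the (Z) form. Energies are electronic energies at ωB97M-V/def2-TZVP//B3LYP-D3(BJ)/def2-SVP in the gas phase; a barrier counts from the minimum at the reactant end of the path. The barriers on the card centre on a median of 14.0 kcal/mol and, for eight of ten, stay between 11.0 kcal/mol and 16.7 kcal/mol. With each member left out in turn, the median of the others misses its barrier by 2.1 kcal/mol on the mean and comes within two kcal/mol for 40% of them. Made without this reaction, the estimate is 14.0 kcal/mol. For this reaction the calculation gives a barrier of 11.3 kcal/mol. This barrier lies inside the span in which eight of ten of the card's barriers lie. 2.7 kcal/mol too high: so the estimate came out, a miss larger than the card's mean error of 2.1 kcal/mol. The card tells the two breaking bonds by their length: in each of its reactions the shorter one and the longer one; at the saddle point, in eight of ten of the card's reactions the shorter breaking bond (C5-N3 here) measures between 1.71 Å and 1.84 Å; the card's estimate is 1.80 Å, the calculated length 1.79 Å; in eight of ten of the card's reactions the longer breaking bond (C8-N4 here) measures between 1.85 Å and 1.97 Å; the card's estimate is 1.88 Å, the calculated length 1.86 Å.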